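`C=[C-:1][NH+:6]=[C:4](C)C.[H]/N=[CH:3]\N`

Two methyl groups sit on C4, and C4 is doubly bonded to N6, which bears one hydrogen and a positive formal charge; on the other side of N6 stands C1, with a negative formal charge and a methylene end. The step as drawn: `C=[C-:1][NH+:6]=[C:4](C)C.[H]/N=[CH:3]\N>>[H]/N=[C:3](\N)[C:4](C)(C)[NH:6][CH:1]=C`. A carbon-carbon bond forms, a carbon-hydrogen bond forms, a carbon-hydrogen bond breaks and a carbon-nitrogen double bond becomes a single bond: this step and the other members of its class, steps that start from two molecules, taken from a public data set and computed anew, share this pattern of bonds. The class takes in which changing bonds share an atom and leaves out all else in a structure; in size the members go up to 9 non-hydrogen atoms. With its two opposite charges on neighbouring atoms, `C=[C-:1][NH+:6]=[C:4](C)C` is neutral overall. The other molecule, `[H]/N=[CH:3]\N`, is small and uncharged: its one carbon, C3, bears H3, an imine nitrogen with its own hydrogen, and an amino group. C3-H3 breaks and C1-H3 forms, which carries H3 from one molecule to the other. C4-C3 forms and joins the two molecules, and C4-N6 drops to a single bond. The changing bonds make a chain of shared atoms: C1-H3 and C3-H3 share H3, C3-H3 and C4-C3 share C3, and C4-C3 and C4-N6 share C4. In the product, `[H]/N=[C:3](\N)[C:4](C)(C)[NH:6][CH:1]=C`, the formal charges are gone, C4 is a saturated carbon with four non-hydrogen neighbours, N6 is a neutral amine nitrogen, and C1 bears the former H3 beside its methylene end. Electronic energies in the gas phase, barriers from the separated molecules; both levels on geometries from B3LYP-D3(BJ)/def2-SVP. The barrier of this step: 11.2 kcal/mol at M06-2X/def2-TZVP; 10.7 kcal/mol at ωB97M-V/def2-TZVP; the move, -0.5 kcal/mol. Among the 54 steps of its class computed alike the median move is -1.4 kcal/mol; between -2.1 kcal/mol and -0.5 kcal/mol lie eight of ten: this step lies at the upper edge of that span. What carries over to a next step computed alike is the barrier at M06-2X/def2-TZVP plus the class's median, with an allowance of 0.9 kcal/mol, as an estimate of the barrier at ωB97M-V/def2-TZVP: eight of ten or more of the counted steps lay inside. With nothing added this step's barriers at M06-2X/def2-TZVP and at ωB97M-V/def2-TZVP lie 0.5 kcal/mol apart; once the median is added the distance is 0.9 kcal/mol (the sum: 9.8 kcal/mol): within the allowance; on this step the median added makes the miss larger, not smaller. The 54 steps counted include this step.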